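`O=[N+]([O-])c1cccc([C@:2]2(C(F)(F)F)[CH2:3][C:4](=O)[O:9]2)c1`

Two bonds have to break in this step, C3-C4 and C2-O9, and the reaction as drawn is `O=[N+]([O-])c1cccc([C@:2]2(C(F)(F)F)[CH2:3][C:4](=O)[O:9]2)c1>>O=[C:4]=[O:9].O=[N+]([O-])c1cccc([C:2](C(F)(F)F)=[CH2:3])c1`.

The step drawn here, read from left to right, is a loss of carbon dioxide from a beta-lactone ([2+2] cycloreversion to an alkene).

What is the molecule on the left? Its core is a four-membered ring made of C2, C3, C4 and O9. O9 is the ring oxygen, and C4 is a carbonyl carbon whose second oxygen stands outside the ring.

What sits at the reacting atoms? C2 is a stereocentre as drawn, bonded to C3 and O9 in the ring. Outside the ring it carries a trifluoromethyl group and a phenyl ring with a nitro group in the meta position. C3 is a methylene carbon between C2 and C4.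

What stands on the right? There are two separate molecules. One is carbon dioxide, which contains C4 and O9. The other is an alkene, which contains C2 and C3 and ends in a methylene group at C3.

What replaces the two lost bonds? The drawing joins no new pair of atoms. C3-C2 rises to a double bond. O9-C4 also rises to a double bond, and C4 now has double bonds to two oxygens. C2 has become a trigonal alkene carbon, and the stereocentre of the left side is gone.

A reaction energy here is the product side's energy less the reactant side's, taken between the separate, relaxed molecules of the two sides; the class is one in which one molecule becomes two; the geometries, the harmonic frequencies and the energies all come from one level, B3LYP-D3(BJ)/def2-SVP in the gas phase.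

This step has an electronic reaction energy of -10.7 kcal/mol; with zero-point energy it stands at -12.9 kcal/mol: a correction of -2.2 kcal/mol.

The correction is a change in zero-point energy, the energy that every vibration keeps even at absolute zero: two molecules made from one have fewer vibrations together than the one had.

Taking every class together, over 8,144 computed steps in which one molecule becomes two, none larger than 24 non-hydrogen atoms, the median correction is -3.8 kcal/mol, four in five from -5.0 kcal/mol to -2.4 kcal/mol; so a step of no known class is estimated by its electronic reaction energy less 3.8 kcal/mol, with 1.4 kcal/mol as the margin.

For the 172 steps counted in this class alone the correction has a median of -2.6 kcal/mol and spans -3.2 kcal/mol to -2.3 kcal/mol in four cases of five; the step told here stands over that range.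

For a further step of the class: take 2.6 kcal/mol off its electronic reaction energy to obtain the one with zero-point energy; margin 0.6 kcal/mol (how far that range reaches from its median); the margins told here describe the correction's spread, not the reaction energy's accuracy.

For this step the count of molecules alone leads to -14.5 kcal/mol, the calculation to -12.9 kcal/mol: a gap of 1.6 kcal/mol, outside the count's margin of 1.4 kcal/mol.

With the class known, -10.7 kcal/mol less 2.6 kcal/mol comes to -13.3 kcal/mol, which leaves 0.4 kcal/mol to the computed -12.9 kcal/mol, inside the class's margin of 0.6 kcal/mol; the nearer estimate is the class's; since the class's margin is the longer side of the class's range, a step beyond the end nearer the median can still lie inside that margin.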